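`COC(=O)[CH:9]=[N+:8]=[N-:1].FC(F)(F)[C:7]#[N:2]`

I have to make two bonds: C9-C7 and N1-N2. I have to break none outright. The step as drawn is `COC(=O)[CH:9]=[N+:8]=[N-:1].FC(F)(F)[C:7]#[N:2]>>COC(=O)[C@@H:9]1[N:8]=[N:1][N:2]=[C:7]1C(F)(F)F`. The step drawn here, read from left to right, is a 1,3-dipolar cycloaddition of a diazo compound to a nitrile.

I read the left side. C9 carries the ester group and one hydrogen, and it is doubly bonded to N8. N8 bears the positive formal charge and N1 the negative one. C7 carries the trifluoromethyl group and is triply bonded to N2. C9 and N1 belong to one partner, C7 and N2 to the other. Each new bond joins an atom of one partner to an atom of the other. So the two ends of the diazo unit meet the two atoms of the cyano group.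

Now the right side. C9-N8 drops to a single bond. C7-N2 is a double bond there. N8-N1 is drawn double on both sides. The new ring has five atoms: C9, N8, N1, N2 and C7. I walk it to check: C9 to N8, N8 to N1, N1 to N2, N2 to C7, C7 back to C9. That closes. C9 still holds its hydrogen and its ester group, and C7 still holds its trifluoromethyl group. The right side carries no formal charges.

That settles the structures. I turn to the path. By bond order is meant the Wiberg bond order in the IAO basis, by charge the IAO charge. The level is B3LYP-D3(BJ)/def2-SVP in the gas phase and the energies are given in electronic energy, unless something else is named; a barrier is counted from the complex of the two partners.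

Where on the path does the transition state lie? The transition state comes at 43% of the stretch of the path in which the bonds change. The path has a single stage. At the transition state the carbonyl group on C9 is s-cis: its oxygen is on the same side of its bond to C9 as the double bond C9-N8.

How high does the saddle point stand? Computed, the climb comes out as an 18.0 kcal/mol barrier in electronic energy above the complex of the two partners at B3LYP-D3(BJ)/def2-SVP in the gas phase. Beside it stands a 20.6 kcal/mol barrier in electronic energy above the complex of the two partners at ωB97M-V/def2-TZVP//B3LYP-D3(BJ)/def2-SVP in the gas phase.

How far have the bond changes come at that saddle point? Judged by how far the bond changes have come at the transition state, 37% on average (under 40% early, over 60% late), the transition state is early; the per cent of the stretch says where it lies on the way, which is another measure.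

Where do C9-C7 and N1-N2 stand once the saddle point is crossed? At 51% of the stretch of the path in which the bonds change the electronic energy at B3LYP-D3(BJ)/def2-SVP in the gas phase is 16.7 kcal/mol above the complex of the two partners, with C9-C7 at 1.83 Å (bond order 0.61), N1-N2 at 2.23 Å (0.38).

And where do the same two bonds stand toward the close of the stretch in which they change? At 98% of that stretch the energy is -0.2 kcal/mol, with C9-C7 at 1.52 Å (bond order 0.95), N1-N2 at 1.59 Å (0.90). At 98% of that stretch the path is not yet at its end: the energy there lies 3.1 kcal/mol above the minimum at the product end of the path. The calculation gives a reaction energy in electronic energy between the minima at the two ends of the path at B3LYP-D3(BJ)/def2-SVP in the gas phase that comes to -3.3 kcal/mol.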